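`C/[N+:1]([CH2-:8])=[CH:5]/C#N.CN(C)C(=O)[CH:3]=[CH2:4]>>CN(C)C(=O)[C@H:3]1[C@H:5](C#N)[N:1](C)[CH2:8][CH2:4]1`

`C/[N+:1]([CH2-:8])=[CH:5]/C#N.C1CC1[CH:3]=[CH2:4]>>C[N:1]1[CH2:8][CH2:4][C@@H:3](C2CC2)[C@@H:5]1C#N`

Taken from left to right as drawn, the one reaction is a 1,3-dipolar cycloaddition of an azomethine ylide to an alkene and so is the other.

The two reactions differ in one group, the substituent on C3: a dimethylcarbamoyl group in the dimethylcarbamoyl member, a cyclopropyl group in the cyclopropyl member. The left-hand side of each reaction holds two separate molecules. One is the same in both members: an azomethine ylide in which N1 carries a methyl group, a formal positive charge, the methylene end C8 with a formal negative charge, and a double bond to C5, and C5 bears a cyano group. The other is a monosubstituted alkene, with the double bond C3-C4 ending in the methylene carbon C4 and the varied group on C3. The right-hand side of each reaction is one molecule, a five-membered ring of N1, C8, C4, C3 and C5 without formal charges. Two bonds are present there that the left-hand side lacks, C5-C3 and C8-C4. C3-C4 drops to a single bond, and the double bond from N1 to C5 is gone as well, a single bond joining these atoms on the right-hand side. The varied group sits directly on an atom whose bonds change: on C3 of the alkene on the left-hand side, and on C3 as a ring atom between C4 and C5 on the right-hand side.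

Right-hand side less left-hand side, taken between the separate, relaxed molecules of the two sides: that is either member's reaction energy; neither the kind of energy nor the level changes: each number is an electronic reaction energy at B3LYP-D3(BJ)/def2-SVP; a difference of 1.0 kcal/mol or less is too close to call; above that, the lower reaction energy is the more negative or less positive one; reactants and products keep their gas-phase structures, and the solvent model is applied to these in a single-point calculation.

In the gas phase the dimethylcarbamoyl member shows a reaction energy of -58.1 kcal/mol, the cyclopropyl member one of -57.1 kcal/mol; neither is named as the lower, since 1.0 kcal/mol is too close to call.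

The reaction energies in a conductor-like polarizable continuum model of acetonitrile are -52.6 kcal/mol (the dimethylcarbamoyl member) and -51.4 kcal/mol (the cyclopropyl member); the dimethylcarbamoyl member's reaction energy is the lower of the two, by 1.2 kcal/mol.

On paper, the cyclopropyl member's reaction forwards and the dimethylcarbamoyl member's backwards add up to an exchange, whose energy is the cyclopropyl member's reaction energy less the dimethylcarbamoyl member's.

The shifts from the gas phase to the conductor-like model of acetonitrile are +5.5 kcal/mol (the dimethylcarbamoyl member) and +5.7 kcal/mol (the cyclopropyl member); the difference was +1.0 kcal/mol and becomes +1.2 kcal/mol: a change of 0.2 kcal/mol.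

Within the class (381 counted pairs from 354 reactions), a pair's difference changes by a median of 0.5 kcal/mol, against 4.3 kcal/mol for a reaction energy alone, both as sizes; in eight pairs out of ten the change is 1.0 kcal/mol or less; ranking is possible in the gas phase for 298 pairs: in the conductor-like model of acetonitrile the ranking comes out the same in 280, opposite in none, too close to call in 18; this pair was itself counted.

Looking ahead to the next pair of this class, take the difference as it stands in the gas phase and use that value in the conductor-like model of acetonitrile: eight pairs out of ten stay within 1.0 kcal/mol; the ranking is kept in 280 of 298 ranked pairs; single reaction energies are shifted at least twice as much, 4.3 kcal/mol against 0.5 kcal/mol in the median; agreement between the two settings is counted; the accuracy of the continuum model is a separate matter.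

The rule, applied to this pair, misses by 0.2 kcal/mol, within the 1.0 kcal/mol allowed; in the gas phase no lower member can be named, while in the conductor-like model of acetonitrile the dimethylcarbamoyl member lies lower.

How often such an estimate holds was counted on some computed cases of the class; for further cases it may hold less often.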